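Notes to self on `C[CH:8](/[CH:2]=[CH:5]\[CH3:1])[CH3:9]>>C/[CH:8]=[CH:2]/[CH:5]=[CH2:1].[CH4:9]`. Start with what sits where in `C[CH:8](/[CH:2]=[CH:5]\[CH3:1])[CH3:9]`. C8 is a carbon with one hydrogen, and it carries two methyl groups; one of them is C9. C8 is bonded to C2, C2 is double-bonded to C5, and C5 carries the methyl carbon C1, which holds H1. The double bond is drawn cis, with C1 and C8 on the same side of it.

Now the products, `[CH2:1]=[CH:5]/[CH:2]=[CH:8]/C` and `[CH4:9]`. Methane is C9 plus H1, so C9-H1 forms, C1-H1 breaks and C9-C8 breaks. In the carbon chain that remains, C5-C1 rises to a double bond, C5-C2 drops to a single bond, and C2-C8 rises to a double bond. The second methyl group on C8 stays where it is and ends up as the methyl end of the diene. At the saddle point the reacting atoms C9, H1, C1, C5, C2 and C8 form a ring of six atoms.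

Convention for everything below: the level is B3LYP-D3(BJ)/def2-SVP in the gas phase and the energies are given in electronic energy, unless something else is named; a barrier is counted from the minimum at the reactant end of the path. The saddle point and the minima on both sides of it were optimised there; the other levels are single points on those structures.

Open questions for these notes. How high is the barrier for pushing out methane this way? What does the dispersion term do to it? What does the change to the other functional with the other basis set do to it?

Shifts come ahead of absolute values. For the dispersion term, at B3LYP-D3(BJ)/def2-SVP, in electronic energy, the D3(BJ) dispersion term lowers the barrier, counted from the minimum at the reactant end of the path, by 1.5 kcal/mol. For the other change of level, in electronic energy in the gas phase, the change from B3LYP-D3(BJ)/def2-SVP to M06-2X/def2-TZVP//B3LYP-D3(BJ)/def2-SVP raises the barrier, counted from the minimum at the reactant end of the path, by 6.1 kcal/mol.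

The barriers themselves, same order of levels: the barrier in electronic energy above the minimum at the reactant end of the path in the gas phase, always with the saddle point and the minima on both sides as optimised at B3LYP-D3(BJ)/def2-SVP, comes to 74.9 kcal/mol at B3LYP-D3(BJ)/def2-SVP, 76.4 kcal/mol at B3LYP/def2-SVP and 80.9 kcal/mol at M06-2X/def2-TZVP.

Reaction energies get their own paragraph. With the geometry's own level the calculation finds a reaction energy of 19.0 kcal/mol in electronic energy between the minima at the two ends of the path at B3LYP-D3(BJ)/def2-SVP in the gas phase. Leaving the dispersion term out gives a reaction energy of 17.7 kcal/mol in electronic energy between the minima at the two ends of the path at B3LYP/def2-SVP//B3LYP-D3(BJ)/def2-SVP in the gas phase. The last single point yields a reaction energy of 19.4 kcal/mol in electronic energy between the minima at the two ends of the path at M06-2X/def2-TZVP//B3LYP-D3(BJ)/def2-SVP in the gas phase.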